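`C[C@H:4]1[CH:9]=[C:5](c2ccc(C(F)(F)F)cc2)[CH2:6][C:2](=O)[O:3]1`

I start with the ring. It has six atoms: C2, O3, C4, C9, C5 and C6. C4 carries a methyl group and is bonded to the ring oxygen O3. C5 carries a para-trifluoromethylphenyl group. C9 stands between C4 and C5 and is double-bonded to C5. C6 is a methylene next to C5 and next to the carbonyl carbon C2.

Now I write the step down: `C[C@H:4]1[CH:9]=[C:5](c2ccc(C(F)(F)F)cc2)[CH2:6][C:2](=O)[O:3]1>>C/[CH:4]=[CH:9]/[C:5](c1ccc(C(F)(F)F)cc1)=[CH2:6].O=[C:2]=[O:3]`. C6-C2 breaks. C4-O3 breaks. C6-C5 rises to a double bond. C9-C4 rises to a double bond. O3-C2 rises to a double bond. C5-C9 drops to a single bond. O3 leaves with C2 as carbon dioxide. The step drawn here, read from left to right, is a retro-hetero-Diels-Alder loss of carbon dioxide from a 3,6-dihydro-2-pyranone to a diene.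

I take the geometry first. The saddle point and the minima on both sides were optimised at B3LYP-D3(BJ)/def2-SVP in gas phase. Every other level here is a single point on those geometries. How high is the barrier at the geometry's own level? What does each other level give for this one saddle point?

Energies are given in electronic energy at B3LYP-D3(BJ)/def2-SVP in the gas phase, unless something else is named, and a barrier is counted from the reactant at its lowest located minimum. For the climb to the saddle point, the calculation gives a 32.7 kcal/mol barrier in electronic energy above the reactant at its lowest located minimum at B3LYP-D3(BJ)/def2-SVP in the gas phase. For the step as a whole I note a reaction energy in electronic energy between the separate, relaxed molecules of the two sides at B3LYP-D3(BJ)/def2-SVP in the gas phase that comes to 4.1 kcal/mol.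

Now I strip off the dispersion term. This same saddle point then carries a 33.7 kcal/mol barrier in electronic energy above the reactant at its lowest located minimum at B3LYP/def2-SVP//B3LYP-D3(BJ)/def2-SVP in the gas phase. For the step as a whole I write down a reaction energy in electronic energy between the separate, relaxed molecules of the two sides at B3LYP/def2-SVP//B3LYP-D3(BJ)/def2-SVP in the gas phase that comes to -0.4 kcal/mol. At B3LYP-D3(BJ)/def2-SVP, in electronic energy, the D3(BJ) dispersion term moves the barrier, counted from the reactant at its lowest located minimum, by 1.0 kcal/mol, which counts as about the same.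

I take the next level. Here I get a 37.6 kcal/mol barrier in electronic energy above the reactant at its lowest located minimum at PBE0-D3(BJ)/def2-SVP//B3LYP-D3(BJ)/def2-SVP in the gas phase. The whole step carries a reaction energy in electronic energy between the separate, relaxed molecules of the two sides at PBE0-D3(BJ)/def2-SVP//B3LYP-D3(BJ)/def2-SVP in the gas phase that comes to 10.8 kcal/mol. Going from B3LYP-D3(BJ)/def2-SVP to PBE0-D3(BJ)/def2-SVP//B3LYP-D3(BJ)/def2-SVP, in electronic energy in the gas phase, raises the barrier, counted from the reactant at its lowest located minimum, by 4.9 kcal/mol.

One level remains, with a different basis set as well. The saddle point now stands at a 37.4 kcal/mol barrier in electronic energy above the reactant at its lowest located minimum at ωB97X-D/def2-TZVP//B3LYP-D3(BJ)/def2-SVP in the gas phase. For the whole step I note a reaction energy in electronic energy between the separate, relaxed molecules of the two sides at ωB97X-D/def2-TZVP//B3LYP-D3(BJ)/def2-SVP in the gas phase that comes to 1.4 kcal/mol. Going from B3LYP-D3(BJ)/def2-SVP to ωB97X-D/def2-TZVP//B3LYP-D3(BJ)/def2-SVP, in electronic energy in the gas phase, raises the barrier, counted from the reactant at its lowest located minimum, by 4.7 kcal/mol.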